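In `c1cc[n:4]cc1` the ring nitrogen N4 is bonded to two ring carbons and to nothing else, and those two carbons carry only hydrogen. In `Clc1ccc([C:6](=[O:7])[O:9][OH:8])cc1` a chain runs from C6 through O9 and O8 to H8. C6 also bears O7 by a double bond, and it sits on a benzene ring with a chlorine atom at the opposite position.

What becomes of these atoms? The whole step, as drawn, is `c1cc[n:4]cc1.Clc1ccc([C:6](=[O:7])[O:9][OH:8])cc1>>c1cc[n+:4]([O-:8])cc1.Clc1ccc([C:6]([OH:7])=[O:9])cc1`. As drawn, from left to right, this step is an oxidation of a pyridine at nitrogen to its N-oxide by a peracid.

Which bonds change? N4-O8 forms and H8-O7 forms. O8-H8 breaks and O8-O9 breaks. C6-O7 drops to a single bond, and O9-C6 rises to a double bond.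

How high is the barrier, and does this one saddle point carry one number or several? Any answer needs a zero and a kind of energy: what follows is electronic energy at ωB97M-V/def2-TZVP on geometries from B3LYP-D3(BJ)/def2-SVP in the gas phase wherever nothing else is named, with each barrier counted from the separated molecules. For this step the calculation finds a barrier of 20.1 kcal/mol in electronic energy above the separated molecules at ωB97M-V/def2-TZVP//B3LYP-D3(BJ)/def2-SVP in the gas phase.

Does that figure stay put when the level of theory changes? Five levels can be set side by side. Keeping the structures of the saddle point and of the minima on both sides as B3LYP-D3(BJ)/def2-SVP gave them, the barrier in electronic energy above the separated molecules in the gas phase is 10.1 kcal/mol at B3LYP-D3(BJ)/def2-SVP, 12.1 kcal/mol at B3LYP/6-31G(d), 11.6 kcal/mol at B3LYP-D3(BJ)/def2-TZVP, 13.4 kcal/mol at PBE0-D3(BJ)/def2-SVP and 20.1 kcal/mol at ωB97M-V/def2-TZVP.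

How far does each of the others stand from the level that gave the geometries? Three comparisons settle this. Going from B3LYP-D3(BJ)/def2-SVP to B3LYP/6-31G(d)//B3LYP-D3(BJ)/def2-SVP, in electronic energy in the gas phase, raises the barrier, counted from the separated molecules, by 2.0 kcal/mol. Next, going from B3LYP-D3(BJ)/def2-SVP to B3LYP-D3(BJ)/def2-TZVP//B3LYP-D3(BJ)/def2-SVP, in electronic energy in the gas phase, raises the barrier, counted from the separated molecules, by 1.5 kcal/mol. Then, going from B3LYP-D3(BJ)/def2-SVP to PBE0-D3(BJ)/def2-SVP//B3LYP-D3(BJ)/def2-SVP, in electronic energy in the gas phase, raises the barrier, counted from the separated molecules, by 3.3 kcal/mol.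

Where does the step lead beyond the saddle point? The path ends at the two products, `[O-:8][n+:4]1ccccc1` and `[O:9]=[C:6]([OH:7])c1ccc(Cl)cc1`. In the first, O8 sits on N4, with a formal positive charge on N4 and a formal negative charge on O8. In the second, the former H8 sits on O7, and O9 is double-bonded to C6.

The path shows a -30.6 kcal/mol reaction energy in electronic energy between the minima at the two ends of the path at B3LYP-D3(BJ)/def2-SVP in the gas phase.

The step has a -28.3 kcal/mol reaction energy in electronic energy between the minima at the two ends of the path at ωB97M-V/def2-TZVP//B3LYP-D3(BJ)/def2-SVP in the gas phase.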